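`C[N+:4](=[CH2:5])[N-:1]C(=O)C(F)(F)F.C/[CH:7]=[CH:6]/C>>C[N:4]1[CH2:5][C@H:7](C)[C@@H:6](C)[N:1]1C(=O)C(F)(F)F`

`C[N+:4](=[CH2:5])[N-:1]C(=O)C(F)(F)F.CS(=O)(=O)/[CH:7]=[CH:6]/C>>CS(=O)(=O)[C@@H:7]1[CH2:5][N:4](C)[N:1](C(=O)C(F)(F)F)[C@H:6]1C`

One class holds both reactions shown: taken from left to right as drawn, either one is a 1,3-dipolar cycloaddition of an azomethine imine to an alkene.

Both reactions start from the same azomethine imine: N4 carries a methyl group and a positive formal charge, is double-bonded to the methylene carbon C5, and is singly bonded to N1, which carries a negative formal charge and a trifluoroacetyl group. The other molecule on the left-hand side is in each case an open-chain alkene with the double bond C7-C6 and a methyl group on C6. On the right-hand side of each reaction stands a single molecule, a saturated five-membered ring of the atoms N1, N4, C5, C7 and C6, with no formal charge on either nitrogen. Two new bonds are present there, the same in both reactions: C5-C7 forms between the methylene carbon and one alkene carbon, and N1-C6 forms between the anionic nitrogen and the other alkene carbon. C5-N4 drops to a single bond, and C7-C6 drops to a single bond. The one group that is changed stands on C7: a methyl group in the methyl member, a methylsulfonyl group in the methylsulfonyl member. On the left-hand side it sits on an alkene carbon; on the right-hand side it sits on the ring carbon C7, between C5 and C6. On both sides, then, it is attached directly to an atom whose bonds change.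

For both members the reaction energy is taken between the separate, relaxed molecules of the two sides, right-hand side less left-hand side; at neither level is a structure relaxed again: reactants and products stand as optimised at B3LYP-D3(BJ)/def2-SVP; what is compared throughout is the electronic reaction energy in the gas phase; lower means more negative or less positive, and a lower member is named only where the two differ by more than 1.0 kcal/mol. Taken at B3LYP-D3(BJ)/def2-SVP, the reaction energy is -46.3 kcal/mol in the methyl member's case and -47.2 kcal/mol in the methylsulfonyl member's; with a difference of 0.9 kcal/mol no lower member is named. The reaction energies at B3LYP-D3(BJ)/def2-TZVP are -37.3 kcal/mol (the methyl member) and -34.5 kcal/mol (the methylsulfonyl member): a difference of 2.8 kcal/mol, and the methyl member lies lower. The difference, the methylsulfonyl member's reaction energy less the methyl member's, is itself a reaction energy: that of a formal exchange, the methylsulfonyl member's reaction run forwards and the methyl member's run backwards. The shifts from B3LYP-D3(BJ)/def2-SVP to B3LYP-D3(BJ)/def2-TZVP are +9.0 kcal/mol (the methyl member) and +12.7 kcal/mol (the methylsulfonyl member); the difference between the two changes by 3.7 kcal/mol, from -0.9 kcal/mol to +2.8 kcal/mol. The count for this class covers 113 pairs built from 146 reactions: a reaction energy shifts by 8.8 kcal/mol in the median, a difference by 0.5 kcal/mol (sizes only); eight in ten differences change by 0.9 kcal/mol at most; 82 pairs can be ranked at B3LYP-D3(BJ)/def2-SVP, and at B3LYP-D3(BJ)/def2-TZVP the ranking is unchanged in 74, reversed in none and lost, as too close, in 8; the pairs counted for the class include this pair. For one more pair from the class, carry the difference at B3LYP-D3(BJ)/def2-SVP over unchanged; eight times out of ten the difference at B3LYP-D3(BJ)/def2-TZVP lies within 0.9 kcal/mol of that; the ranking is kept in 74 of 82 ranked pairs; one reaction energy alone shifts by 8.8 kcal/mol in the median, at least double the 0.5 kcal/mol of a difference; the counts compare one setting with the other and give no verdict on either level. In this pair the difference changes by 3.7 kcal/mol, outside the rule's 0.9 kcal/mol; and a ranking is possible at B3LYP-D3(BJ)/def2-TZVP (the methyl member lower) but not at B3LYP-D3(BJ)/def2-SVP.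

How often such an estimate holds was counted on some computed cases of the class; for further cases it may hold less often.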